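`C[C:9]([C-:1](C#N)[N+:8](c1cccc(Cl)c1)=[CH2:2])=[O:6]`

What does moving one chlorine around the aryl ring on N8 do to the barrier and to the transition state of this ring closure?

The answer starts from the drawing. The 3-chlorophenyl member reacts as `C[C:9]([C-:1](C#N)[N+:8](c1cccc(Cl)c1)=[CH2:2])=[O:6]>>C[C:9]1=[C:1](C#N)[N:8](c2cccc(Cl)c2)[CH2:2][O:6]1`, and the 2-chlorophenyl member starts from `[CH2:2]=[N+:8](c1ccccc1Cl)[C-:1](C#N)[C:9](C)=[O:6]` and closes in the same way. The reactant carries a positive formal charge on N8 and a negative one on C1, with a methylene end at C2 and the carbonyl oxygen O6 on the acetyl group at C1. O6 bonds to C2, and a five-membered ring closes. In that ring C2-O6 forms, N8-C2 drops to a single bond, C9-O6 drops to a single bond, and C1-C9 rises to a double bond.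

The group that varies is the one on N8, next to C2, which gains the new bond. Within that group the chlorine stands on the ring carbon beside the point of attachment in the 2-chlorophenyl member, and one carbon along from there in the 3-chlorophenyl member. Three questions are open. Does the position of the chlorine alter the barrier? What happens to the distance between C2 and O6 at the transition state? Where does each step end?

What follows is electronic energy at ωB97M-V/def2-TZVP on geometries from B3LYP-D3(BJ)/def2-SVP in the gas phase, with each barrier counted from the reactant at its lowest located minimum, wherever nothing else is named. For the barrier itself, from the 2-chlorophenyl member to the 3-chlorophenyl member the barrier in electronic energy above the reactant at its lowest located minimum at ωB97M-V/def2-TZVP//B3LYP-D3(BJ)/def2-SVP in the gas phase goes down by 1.2 kcal/mol, from 5.8 kcal/mol to 4.6 kcal/mol.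

Now the transition states of the two members, taken bond by bond. The charges are IAO charges and the bond orders are of Wiberg's kind, in the IAO basis, at B3LYP-D3(BJ)/def2-SVP. The transition state is early in both members. The new bond at C2 is the one to ask about at once: C2-O6 at the transition state of the 2-chlorophenyl member, 2.12 Å, is longer than that bond at the transition state of the 3-chlorophenyl member, 2.08 Å. The two atoms of that bond each carry a charge, and the two members are about the same in the charge on C2 and the charge on O6, all at the transition state.

The step ends at the closed ring, and the reaction energy in electronic energy between the reactant and the product, each at its lowest located minimum at ωB97M-V/def2-TZVP//B3LYP-D3(BJ)/def2-SVP in the gas phase for the 3-chlorophenyl member, -13.3 kcal/mol, is higher than that for the 2-chlorophenyl member, -14.5 kcal/mol.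

How far does the difference between the two barriers hang on the method of calculation? The barrier in electronic energy above the reactant at its lowest located minimum at B3LYP-D3(BJ)/def2-SVP in the gas phase for the 3-chlorophenyl member, 5.8 kcal/mol, is lower than that for the 2-chlorophenyl member, 7.1 kcal/mol.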